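Start with what you can read off the drawing: `Br[c:1]1[cH:8][cH:5]o[cH:7]1.O=C/[CH:9]=[CH:2]/c1ccco1>>O=C[C@H:9]1[C@H:7]2O[C@H:5]([CH:8]=[C:1]2Br)[C@@H:2]1c1ccco1`. What sits on the reacting atoms? On the left, C1 carries the bromine, and C7, a ring carbon bonded to the ring oxygen, has C1 as its neighbour. C5 is the other ring carbon on that oxygen, and it carries only hydrogen. On the right, C9 carries the formyl group and C2 carries a furan ring.

As drawn, from left to right, this step is a Diels-Alder reaction.

Which bonds change? Two bonds form, C5-C2 and C7-C9. C8-C1 rises to a double bond, while C2-C9, C5-C8 and C1-C7 each drop to a single bond. The reacting atoms form a ring of six atoms at the transition state, which is exo, with the formyl group s-cis to the reacting C2-C9 double bond.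

Now the questions. How high is this saddle point, and which of its several numbers do you mean when you say "the barrier"?

You need a convention to begin with: unless something else is named, an energy here is an electronic energy at ωB97M-V/def2-TZVP on geometries from B3LYP-D3(BJ)/def2-SVP in the gas phase and a barrier is counted from the separated molecules. The calculation gives a barrier that comes to 19.7 kcal/mol above the separated molecules, in electronic energy at ωB97M-V/def2-TZVP//B3LYP-D3(BJ)/def2-SVP in the gas phase.

Now take the kinds of energy one at a time. The first stop is a barrier that comes to 20.7 kcal/mol above the separated molecules, in electronic energy with zero-point energy at ωB97M-V/def2-TZVP//B3LYP-D3(BJ)/def2-SVP in the gas phase. Then comes a barrier that comes to 20.3 kcal/mol above the separated molecules, in enthalpy at ωB97M-V/def2-TZVP//B3LYP-D3(BJ)/def2-SVP in the gas phase. And the shift on the geometry method? Going from electronic energy to enthalpy at B3LYP-D3(BJ)/def2-SVP in the gas phase moves the barrier, counted from the separated molecules, by 0.6 kcal/mol: the two values count as about the same.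

What is the free energy of activation? It is the gap between the transition state and the reactants, each in its standard state, that enters the rate of a step.

For this step you get a barrier that comes to 34.0 kcal/mol above the separated molecules, in free energy (harmonic, 1 atm) at ωB97M-V/def2-TZVP//B3LYP-D3(BJ)/def2-SVP in the gas phase. How large is that shift on the geometry method? Going from electronic energy to free energy (harmonic, 1 atm) at B3LYP-D3(BJ)/def2-SVP in the gas phase raises the barrier, counted from the separated molecules, by 14.3 kcal/mol.

The treatment of the low modes is the next choice, and here you read a barrier that comes to 35.0 kcal/mol above the separated molecules, in free energy (low modes after Grimme, 1 atm) at ωB97M-V/def2-TZVP//B3LYP-D3(BJ)/def2-SVP in the gas phase. The standard state is the final choice. With it you reach a barrier that comes to 32.2 kcal/mol above the separated molecules, in free energy (harmonic, 1 M) at ωB97M-V/def2-TZVP//B3LYP-D3(BJ)/def2-SVP in the gas phase. Its partner is a barrier that comes to 33.1 kcal/mol above the separated molecules, in free energy (low modes after Grimme, 1 M) at ωB97M-V/def2-TZVP//B3LYP-D3(BJ)/def2-SVP in the gas phase.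

Where does the step lead? The step shows a reaction energy that comes to -4.8 kcal/mol between the minima at the two ends of the path, in electronic energy at ωB97M-V/def2-TZVP//B3LYP-D3(BJ)/def2-SVP in the gas phase. The geometry method shows a reaction energy that comes to 4.3 kcal/mol between the minima at the two ends of the path, in electronic energy at B3LYP-D3(BJ)/def2-SVP in the gas phase.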